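The step `Fc1cccc([N:5]=[N+:9]=[N-:3])c1.C/[CH:2]=[CH:1]/[N+](=O)[O-]>>C[C@H:2]1[N:3]=[N:9][N:5](c2cccc(F)c2)[C@@H:1]1[N+](=O)[O-]` has two new bonds to make, N5-C1 and N3-C2, and as drawn none breaks. In the azide, N5 carries the fluorophenyl ring and N3 is the terminal nitrogen, with N9 between them. In the alkene, C1 carries the nitro group and C2 the methyl group. Each new bond therefore joins one end of the azide to one alkene carbon. Read from the drawing, C1-C2 drops to a single bond and N5-N9 drops to a single bond. Five atoms make up the ring of the product: N5, N9, N3, C2 and C1. The step drawn here, read from left to right, is a 1,3-dipolar cycloaddition of an azide to an alkene.

How high is the barrier to this ring? How does that number respond to a change of level, and to a continuum solvent in place of the gas phase? Where does the path end? One saddle point can be quoted with several barrier numbers, all of them correct, and each needs its convention. Unless something else is named, an energy here is an electronic energy at ωB97M-V/def2-TZVP on geometries from B3LYP-D3(BJ)/def2-SVP in the gas phase and a barrier is counted from the separated molecules. On that convention the calculation arrives at a barrier that comes to 19.1 kcal/mol in electronic energy above the separated molecules at ωB97M-V/def2-TZVP//B3LYP-D3(BJ)/def2-SVP in the gas phase.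

What becomes of that number at other levels? Keeping the structures of the saddle point and of the minima on both sides as B3LYP-D3(BJ)/def2-SVP gave them, the barrier in electronic energy above the separated molecules in the gas phase is 12.8 kcal/mol at B3LYP-D3(BJ)/def2-SVP, 17.5 kcal/mol at B3LYP-D3(BJ)/def2-TZVP, 12.3 kcal/mol at PBE0-D3(BJ)/def2-SVP and 19.1 kcal/mol at ωB97M-V/def2-TZVP. How large is each change against the level that supplied the geometries? For the first comparison, with B3LYP-D3(BJ)/def2-SVP as the reference, B3LYP-D3(BJ)/def2-TZVP//B3LYP-D3(BJ)/def2-SVP gives a barrier, counted from the separated molecules, that is 4.7 kcal/mol higher, in electronic energy in the gas phase. For the second, with B3LYP-D3(BJ)/def2-SVP as the reference, PBE0-D3(BJ)/def2-SVP//B3LYP-D3(BJ)/def2-SVP moves the barrier, counted from the separated molecules, by no more than 0.5 kcal/mol, in electronic energy in the gas phase: the two values count as about the same.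

The medium comes next, with two solvents, each through two continuum models. Beginning with the first solvent, the barrier, counted from the separated molecules, rises by 2.3 kcal/mol on the way from the gas phase into a conductor-like polarizable continuum model of acetonitrile, at B3LYP-D3(BJ)/def2-SVP, in electronic energy. Staying with that solvent, the barrier, counted from the separated molecules, moves by 1.0 kcal/mol on the way from the gas phase into the SMD (solvation model based on density) continuum model of acetonitrile, at B3LYP-D3(BJ)/def2-SVP, in electronic energy: the two values count as about the same. Turning to the other solvent, the barrier, counted from the separated molecules, rises by 1.3 kcal/mol on the way from the gas phase into a conductor-like polarizable continuum model of toluene, at B3LYP-D3(BJ)/def2-SVP, in electronic energy. Again with the second model, the barrier, counted from the separated molecules, moves by 0.4 kcal/mol on the way from the gas phase into the SMD (solvation model based on density) continuum model of toluene, at B3LYP-D3(BJ)/def2-SVP, in electronic energy: the two values count as about the same.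

Beyond the saddle point lies the ring itself. The path has a -20.5 kcal/mol reaction energy in electronic energy between the minima at the two ends of the path at B3LYP-D3(BJ)/def2-SVP in the gas phase. The step has a -25.8 kcal/mol reaction energy in electronic energy between the minima at the two ends of the path at ωB97M-V/def2-TZVP//B3LYP-D3(BJ)/def2-SVP in the gas phase.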